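`C[C:2]1=[CH:3][CH2:11][CH2:12][CH:1]=[C:10]1C=O.N#C/[CH:9]=[CH:4]\C#N`

Four bonds have to be made and broken here, between H11, H12 and the carbons C4, C9, C11 and C12, and you can read them off the reaction as drawn: `C[C:2]1=[CH:3][CH2:11][CH2:12][CH:1]=[C:10]1C=O.N#C/[CH:9]=[CH:4]\C#N>>C[c:2]1[cH:3][cH:11][cH:12][cH:1][c:10]1C=O.N#C[CH2:9][CH2:4]C#N`. As drawn, from left to right, this step is a transfer of two hydrogens from a dihydroarene to an alkene, drawn as one step. You have two molecules on the left of the arrow, so what is each of them? The ring molecule is a six-membered carbon ring with the double bonds C2-C3 and C1-C10. C2 carries a methyl group, and its neighbour C10 carries a formyl group. C3 and C1 bear one hydrogen each. Between them lie C11 and C12, two neighbouring methylene carbons with two hydrogens each: H11 is one of the pair on C11, and H12 is one of the pair on C12. And the other molecule? It is an alkene with the double bond C9-C4, and C9 and C4 each bear one hydrogen and one cyano group. Now for the changes you have to follow. On the ring, H11-C11 breaks and C12-H12 breaks. On the alkene, H11-C9 forms, H12-C4 forms, and C9-C4 drops to a single bond. What is new in the products? The ring is now a benzene ring, in which C11-C12, C11-C3 and C12-C1 gain double-bond character and C11 and C12 bear one hydrogen each. The alkene has become a saturated chain, with two hydrogens and one cyano group on each of C9 and C4. In this class two molecules meet at the saddle point; level, geometries and harmonic frequencies: B3LYP-D3(BJ)/def2-SVP, gas phase; both barriers count from the separated molecules. Zero-point energy is what a molecule's vibrations keep at absolute zero; a barrier takes in its change from starting point to saddle point. A barrier of 18.0 kcal/mol with zero-point energy stands beside this step's electronic barrier of 21.3 kcal/mol: the correction is -3.3 kcal/mol. The median of the corrections over 50 counted steps of this class is -3.1 kcal/mol; between -3.6 kcal/mol and -2.4 kcal/mol lie four of five; the step told here lies inside that range. An estimate for a further step of the class: its electronic barrier with 3.1 kcal/mol taken off, give or take 0.7 kcal/mol; at least four counted steps in five bear that out. 21.3 kcal/mol less 3.1 kcal/mol leaves 18.2 kcal/mol; computed: 18.0 kcal/mol; the gap, 0.2 kcal/mol, lies inside the margin. B3LYP-D3(BJ)/def2-SVP puts this step's electronic barrier too low: on the same geometries ωB97M-V/def2-TZVP gives 32.2 kcal/mol.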